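What sits on and around the reacting atoms? I read it off the drawing: `CCC[C-:10]([N+:6](C)=[CH2:7])[CH:4]=[C:5](C)[CH3:8]>>CCC/[C:10]([N:6](C)[CH3:7])=[CH:4]/[C:5](C)=[CH2:8]`. C7 is a bare methylene end, double-bonded to N6. N6 carries a methyl group and a formal positive charge. C10 is bonded to N6, carries a propyl group and bears the formal negative charge. From C10 the chain runs through C4 to C5. C5 holds a methyl group that stays untouched, and it holds C8, a second methyl group. One hydrogen of C8 is H8, the atom that moves.

The step drawn here, read from left to right, is a [1,6] shift of hydrogen from a methyl group, cis to the dipole on the far carbon of the vinyl group, to the methylene end of a vinyl azomethine ylide, giving an N-methyl-1-aminodiene.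

Now the bookkeeping. H8-C7 forms. H8-C8 breaks. That is the whole list of sigma changes to hydrogen, and I write the rest down from the drawn product. C8-C5 rises to a double bond, so C8 ends as a methylene end. C5-C4 drops to a single bond. C4-C10 rises to a double bond. N6-C7 drops to a single bond, so C7 ends as a new methyl group on N6. In the product, N6 and C10 carry no formal charge.

That leaves my open questions. How stretched are the two bonds to H8 at the saddle point? How far has each come? Does H8 carry charge across? How high is the climb, and where does the step end?

I take lengths now. My reference is the old bond, with H8-C8 at 1.12 Å at the reactant end of the path. The optimised saddle point, with a single imaginary frequency of 890i cm-1, has lengths of 1.52 Å for H8-C7 and 1.28 Å for H8-C8 at the transition state.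

Lengths alone leave progress open, so I turn to bond orders. The bond orders are of Wiberg's kind, in the IAO basis and the charges are IAO charges, at B3LYP-D3(BJ)/def2-SVP. The saddle point carries an H8-C7 bond order of 0.35 at the transition state and an H8-C8 bond order of 0.58. H8-C7 stands at 34% of its change in bond order, and H8-C8 stands at 35% of its change in bond order. I commit to the computed verdict: H8-C8 and H8-C7 are about equally far along at the transition state.

What about the frame between C8 and C7? Here I note an N6-C7 bond order of 1.21 at the transition state and a C4-C10 bond order of 1.35. Along the path the bonds change in one stage.

Where does this point lie between reactant and product? The saddle point is early.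

Next, the charge on the moving atom. I find 0.13 e on H8 at the reactant end of the path and 0.14 e on H8 at the transition state. The receiving carbon has -0.36 e on C7 at the reactant end of the path and -0.32 e on C7 at the transition state.

Now the energy. What follows is electronic energy at M06-2X/def2-TZVP on geometries from B3LYP-D3(BJ)/def2-SVP in the gas phase, with each barrier counted from the minimum at the reactant end of the path, wherever nothing else is named. The climb comes out as a 5.9 kcal/mol barrier in electronic energy above the minimum at the reactant end of the path at M06-2X/def2-TZVP//B3LYP-D3(BJ)/def2-SVP in the gas phase.

Where does the step end? The calculation arrives at a reaction energy of -25.9 kcal/mol in electronic energy between the minima at the two ends of the path at M06-2X/def2-TZVP//B3LYP-D3(BJ)/def2-SVP in the gas phase.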